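`CC[C:7]#[N+:1][N-:9]C.CS[C:6]#[C:5]C>>CC[c:7]1[n:1][n:9](C)[c:5](C)[c:6]1SC`

`CC[C:7]#[N+:1][N-:9]C.C[C:5]#[C:6]CO>>CC[c:7]1[n:1][n:9](C)[c:5](C)[c:6]1CO`

The two reactions drawn here belong to one class: read from left to right, each is a 1,3-dipolar cycloaddition of a nitrile imine to an alkyne.

The single change between the two structures is the group on C6 of the alkyne: the methylthio member carries a methylthio group there, attached through sulfur, and the hydroxymethyl member carries a hydroxymethyl group, attached through its methylene carbon. Everything else is common to both members. The nitrile imine is the same molecule in each: a chain of three atoms, C7, N1 and N9, with an ethyl group on C7, a formal positive charge on N1, and a formal negative charge and a methyl group on N9. The alkyne has its triple bond between C5 and C6, and C5 bears a methyl group. In both members two bonds form: C7-C6 and N9-C5. No bond is drawn as breaking; C7-N1 and C6-C5, triple in the reactants, stand as ring bonds in the products. The varied group sits directly on C6, an atom that gains a new bond. Each product is a pyrazole, a ring of five atoms running C7, N1, N9, C5, C6, in which every substituent stays on its atom, and the methylthio or hydroxymethyl group ends on ring carbon C6.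

The barriers are given in electronic energy, in the gas phase; the zero of both barriers is the separated molecules; one set of geometries, from B3LYP-D3(BJ)/def2-SVP, serves both levels; which barrier is the lower is said only for gaps over 1.0 kcal/mol. The methylthio member comes to a barrier of 2.5 kcal/mol at B3LYP-D3(BJ)/def2-SVP, the hydroxymethyl member to one of 4.3 kcal/mol: the two lie 1.8 kcal/mol apart, and the methylthio member has the lower barrier. At B3LYP-D3(BJ)/def2-TZVP the barrier is 5.4 kcal/mol for the methylthio member and 6.8 kcal/mol for the hydroxymethyl member: the methylthio member has the lower barrier, by 1.4 kcal/mol. From B3LYP-D3(BJ)/def2-SVP to B3LYP-D3(BJ)/def2-TZVP the methylthio member's barrier moves by +2.9 kcal/mol and the hydroxymethyl member's by +2.5 kcal/mol; the gap, the hydroxymethyl member's barrier less the methylthio member's, goes from +1.8 kcal/mol to +1.4 kcal/mol: a move of 0.4 kcal/mol. For the 59 pairs counted in this class, which 82 reactions make up, a gap moves by 0.3 kcal/mol in the median where a barrier moves by 2.3 kcal/mol (sizes alone), and by 0.6 kcal/mol or less in eight pairs of ten; of the 28 pairs whose gap is called at B3LYP-D3(BJ)/def2-SVP, the order at B3LYP-D3(BJ)/def2-TZVP is the same in 22, the reverse in none and too close to call in 6; the count takes in this pair too. For a further pair of this class, the gap at B3LYP-D3(BJ)/def2-TZVP is usually found within 0.6 kcal/mol of the gap at B3LYP-D3(BJ)/def2-SVP; a single barrier is another matter: its median move, 2.3 kcal/mol, is at least twice the gap's, 0.3 kcal/mol; none of these numbers says how accurate either level is. The gap of this pair moves by 0.4 kcal/mol, which lies within the 0.6 kcal/mol that covers eight cases of ten; the pair's order holds: the methylthio member has the lower barrier at B3LYP-D3(BJ)/def2-SVP and at B3LYP-D3(BJ)/def2-TZVP.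

How often such an estimate holds was counted on some computed cases of the class; for further cases it may hold less often.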